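I begin with what the drawings give me. In `CC(C)/[CH:8]=[S+:1]/[O-:7]`, C8 carries an isopropyl group and one hydrogen, and it is double-bonded to S1. S1 carries O7. The drawing puts the positive charge on S1 and the negative charge on O7. In `C[C:9](C1CC1)=[CH2:2]`, C2 is a plain methylene end. C9, its neighbour across the double bond, carries a methyl group and a cyclopropyl ring. Those are the groups on the reacting atoms. The step as drawn is `CC(C)/[CH:8]=[S+:1]/[O-:7].C[C:9](C1CC1)=[CH2:2]>>CC(C)[C@@H:8]1[S:1][O:7][C@:9](C)(C2CC2)[CH2:2]1`. The step drawn here, read from left to right, is a 1,3-dipolar cycloaddition of a sulfine (a thiocarbonyl oxide) to an alkene.

Now I count the changes. C8-C2 forms. O7-C9 forms. C8-S1 drops to a single bond. C2-C9 drops to a single bond. That makes two new bonds. The drawn ring runs C8, S1, O7, C9, C2 and back to C8, five atoms in all. In `CC(C)[C@@H:8]1[S:1][O:7][C@:9](C)(C2CC2)[CH2:2]1`, the isopropyl group stays on C8, and the methyl group and the cyclopropyl ring stay on C9. The formal charges are gone from the drawing. S1 now sits between C8 and O7, and C2 is a methylene link between C8 and C9.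

That settles the structures. I take the open matters one at a time, from the reactant end of the path. I fix my terms now. Barriers are counted from the complex of the two partners; unless something else is named they are given in electronic energy, in the gas phase, at B3LYP-D3(BJ)/def2-SVP. By bond order is meant the Wiberg bond order in the IAO basis, by charge the IAO charge. The calculation has an exo transition state, with the reacting atoms in a ring of five.

Where does the transition state lie? The transition state lies at 41% of the stretch of the path in which the bonds change. How far have the bond changes come there? Judged by how far the bond changes have come, the transition state is early. How high is that point? The calculation gives a barrier of 14.1 kcal/mol in electronic energy above the complex of the two partners at B3LYP-D3(BJ)/def2-SVP in the gas phase. Beside it stands a barrier of 21.3 kcal/mol in electronic energy above the complex of the two partners at ωB97M-V/def2-TZVP//B3LYP-D3(BJ)/def2-SVP in the gas phase.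

I go on along the path. The atoms to watch next are C8, C2, O7 and C9. At 49% of the stretch of the path in which the bonds change the electronic energy at B3LYP-D3(BJ)/def2-SVP in the gas phase is 13.2 kcal/mol above the complex of the two partners, with C8-C2 at 2.05 Å (bond order 0.55), O7-C9 at 2.27 Å (0.30).

Do C8-C2 and O7-C9 change together or one after the other? C8-C2 reaches half of its change at 47% of the stretch of the path in which the bonds change, and O7-C9 reaches half of its change at 63% of that stretch. How many stages does the path have? The path runs in one stage.

I stay with C8-C2 and O7-C9. At 100% of the stretch of the path in which the bonds change the electronic energy at B3LYP-D3(BJ)/def2-SVP in the gas phase is 27.0 kcal/mol below the complex of the two partners, with C8-C2 at 1.57 Å (bond order 0.99), O7-C9 at 1.61 Å (0.83). At 100% of that stretch the path is not yet at its end: the energy there lies 8.2 kcal/mol above the minimum at the product end of the path. The calculation gives a reaction energy of -35.2 kcal/mol in electronic energy between the minima at the two ends of the path at B3LYP-D3(BJ)/def2-SVP in the gas phase. A basis as small as def2-SVP describes oxidised sulfur poorly. B3LYP-D3(BJ)/def2-SVP puts this step's reaction energy too low: on the same geometries ωB97M-V/def2-TZVP gives -30.7 kcal/mol.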